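One bond to boron has to be made and one has to be broken in this reaction: `C[Si](C)(C)/[CH:6]=[CH:5]/[CH2:7][B:2]1OCCO1>>C[Si](C)(C)[C@@H:6]([CH:5]=[CH2:7])[B:2]1OCCO1`. The step drawn here, read from left to right, is a 1,3-borotropic shift of an allylboron compound. B2-C6 forms and B2-C7 breaks. Boron starts on C7 and ends on C6, at the other end of a chain of three carbons, and C5 stands between these two carbons with no bond to boron on either side. Within the chain, C5-C7 rises to a double bond and C5-C6 drops to a single bond.

The reactant is a neutral molecule. C7 is a methylene carbon, bearing two hydrogens, B2 and C5. C5 bears one hydrogen and is double-bonded to C6. C6 bears one hydrogen and a trimethylsilyl group, and the double bond is drawn E, with the silicon and C7 on opposite sides. Besides C7, boron bears two oxygens, and these belong to a five-membered ring made up of boron, the two oxygens and a two-carbon bridge of methylene groups. The bonds of this ring stay the same on both sides of the reaction, as do the bond from silicon to C6 and every carbon-hydrogen bond.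

The product has a new stereocentre at C6, which now bears boron, silicon, one hydrogen and C5, while C5 and C7 make up a terminal vinyl group.

Geometries from B3LYP-D3(BJ)/def2-SVP; on them electronic energies in the gas phase, barriers from the reactant at its lowest located minimum. This step's barrier reads 38.5 kcal/mol at B3LYP-D3(BJ)/def2-SVP and 37.6 kcal/mol at ωB97M-V/def2-TZVP, a move by -0.9 kcal/mol. For that change the class's median is -1.6 kcal/mol over 131 steps computed alike; eight of ten lie between -2.9 kcal/mol and -0.5 kcal/mol; this step lies inside that span. In eight of ten or more of these steps the class's median, added to the barrier at B3LYP-D3(BJ)/def2-SVP, gave the barrier at ωB97M-V/def2-TZVP to within 1.3 kcal/mol: on a next step of the class computed alike allow for that much. For this step the sum is 36.9 kcal/mol and the barrier at ωB97M-V/def2-TZVP 37.6 kcal/mol: 0.7 kcal/mol apart, within the allowance; without the median added the miss is 0.9 kcal/mol; this step is one of the 131 steps counted.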